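I start with what is drawn. The reactant is `O=c1[nH]cc[nH]1`, a ring of five atoms. With labels it is `O=[c:1]1[nH]c[cH:6][nH:8]1`. C1 is the carbonyl carbon and sits between two ring nitrogens, each bearing a hydrogen. N8 is one of them. C6 is the ring carbon joined to N8, and it carries H6. The other neighbour of C6 is a second ring carbon with its own hydrogen.

The product is `O=[C:1]1NC=[C-:6][NH2+:8]1`. I read off the changes. C6-H6 breaks. N8-H6 forms. N8 now holds two hydrogens and a formal positive charge, and C6 holds a formal negative charge. C6 and N8 are bonded to each other, so H6 crosses a single bond, and the reacting atoms C6, H6 and N8 make a ring of three atoms at the transition state.

What would one expect from this alone? The forecaster reasoned that the hydrogen would have to bridge both atoms at once in a tight three-centre arrangement. It reasoned that a strong bond to carbon would have to give way, and that C6 would have few means of carrying negative charge. The forecaster thought that the delocalisation of the ring would be given up on the way, so it expected a costly climb. The forecaster argued that a costly product should push the transition state late. The forecaster held that the lone pair on N8 would be tied up in the ring at the start, so it expected the bond to carbon to change before the bond to nitrogen. The forecaster pictured no intermediate between the two events, and it expected one continuous motion.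

Now I walk the path. Two conventions come in here. For the energies, unless something else is named, an energy here is an electronic energy at B3LYP-D3(BJ)/def2-SVP in the gas phase, and a barrier is counted from the minimum at the reactant end of the path. For the bonds, the bond orders are of Wiberg's kind, in the IAO basis.

I look near the reactant end, at where H6 stands between its two partners. The calculation gives this position: 15% into the stretch of the path in which the bonds change, the electronic energy at B3LYP-D3(BJ)/def2-SVP in the gas phase stands at 69.7 kcal/mol above the minimum at the reactant end of the path; N8-H6 is 1.52 Å long (bond order 0.09), C6-H6 is 1.16 Å long (0.82).

Next I want the top. Where does it lie? According to the calculation, the transition state comes at 54% of the stretch of the path in which the bonds change. On its placement, the blind forecast that the transition state would be late does not hold: judged by how far the bond changes have come, the transition state is central.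

How high is it? The calculation gives a 92.3 kcal/mol barrier in electronic energy above the minimum at the reactant end of the path at B3LYP-D3(BJ)/def2-SVP in the gas phase. Beside it the calculation gives a 90.4 kcal/mol barrier in electronic energy above the minimum at the reactant end of the path at ωB97M-V/def2-TZVP//B3LYP-D3(BJ)/def2-SVP in the gas phase. On the height, the blind forecast of 72.0 kcal/mol for the barrier in electronic energy above the minimum at the reactant end of the path at B3LYP-D3(BJ)/def2-SVP in the gas phase came out 20.3 kcal/mol too low.

Then the two bonds to H6 at that top. By the calculation, C6-H6 and N8-H6 are about equally far along at the transition state. On the sequence, the blind forecast that C6-H6 would change before N8-H6 along the path stays open: the calculation does not settle it. On the number of events, the forecast that the path would run in one stage holds: along the path the bonds change in one stage.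

I finish near the product end, and I look again at H6 and its distances to N8 and C6. There the calculation finds that 93% into the stretch of the path in which the bonds change, the electronic energy at B3LYP-D3(BJ)/def2-SVP in the gas phase stands at 82.5 kcal/mol above the minimum at the reactant end of the path; N8-H6 is 1.04 Å long (bond order 0.80), C6-H6 is 1.75 Å long (0.06).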